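We start at the lactone end of the drawing, `O=C1C[C@H](O)C[C@@H](/C=[CH:10]/[c:6]2c(Cl)cc(Cl)[cH:8][c:2]2-[c:4]2[c:3]([CH3:5])ccc[cH:9]2)O1`, where a carbonyl carbon sits beside the ring oxygen and a hydroxyl group hangs from the ring. The ring carbon on the far side of that oxygen carries the alkene, and we follow the alkene through C10 to C6 of a benzene ring bearing two chlorines, then step around to C2 and cross C2-C4 into the methyl-bearing ring.

No bond forms or breaks: this is a turn around the bond that joins two aromatic rings, by way of the flat form.

Next to the axis, C9 bears a hydrogen, C3 bears a methyl group, C8 bears a hydrogen and C6 bears an alkene or imine carbon.

Behind structures and energies stands OrbMol v2, which is a neural network potential.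

At the top C3 faces C8 and C9 faces C6.

A second flat form, C3 beside C6, was left out.

The forecaster saw one substituent and one hydrogen beside the axis on each ring and took the biaryl as doubly ortho-substituted. In this passage the methyl group went by H8 and H9 went by the vinyl carbon, which kept the large groups on opposite sides, and the forecaster set the barrier by those substituent-against-hydrogen clashes, much as in a simple dimethylbiphenyl passing through its anti planar form. The vinyl group, squeezed between the aryl ring and the chlorine on the neighbouring carbon, already stood out of the ring plane and could offer H9 its thin face, yet that chlorine blocked it from bending away. The second chlorine, beside C8, pushed H8 slightly toward the methyl group, and the forecaster judged that these influences roughly cancelled or added a little. The rings were expected to bend and the central bond to stretch at the top. At the outset the forecaster pictured the rings nearly perpendicular, with conjugation unable to compete against the ortho groups. The lactone seemed too remote to matter, and on this reasoning the forecaster committed to a figure for the barrier.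

Now we write the calculation on the board.

The potential aims to copy ωB97M-V/def2-TZVPD.

The twist about C4-C2 is about 80° at the outset, 1° at the top and about 80° at the finish. The forecast of 80° for the twist at the start met the computed value. The torsion C3-C4-C2-C6 measures -178° at the top. At the top C4-C2 stands at 1.52 Å; it is 1.49 Å at the outset and 1.49 Å at the finish. The angle C9-C4-C2 runs from 119° through 119° at the top to 120°.

We list the contacts edge by edge. On the edge where C3 faces C8, the closest contact at the top is H5···H8 at 1.88 Å. On the edge where C9 faces C6, the closest contact at the top is H9···C10 at 2.04 Å.

The zero is the starting form, in gas-phase electronic energy.

The computed path carries a barrier of 17.8 kcal/mol.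

The barrier rests on one starting conformer.

The end minus the start comes to 0.6 kcal/mol, and the two count as level. The guess for the barrier, 18.0 kcal/mol, was 0.2 kcal/mol too high.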